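The question is what this step does to its atoms and how high its barrier stands. In `C[Se@:6](=[O:5])[C:2](C)(CC(F)F)[CH3:7]>>C[Se:6][OH:5].C[C:2](CC(F)F)=[CH2:7]`, Se6 carries a methyl group and is joined to O5 by a double bond and to C2 by a single bond. Besides Se6, C2 carries C7, a second methyl group and a methylene group whose neighbouring carbon bears two fluorines and one hydrogen. C7 is a methyl carbon, and H7 is one of its three hydrogens. The reactant `C[Se@:6](=[O:5])[C:2](C)([CH3:7])CC(F)F` is drawn with a defined configuration at Se6. As drawn, from left to right, this step is a selenoxide syn elimination. Two bonds break: H7-C7 and C2-Se6. C2-Se6 is the one bond that joins the selenium part of the reactant to its carbon chain, and one molecule becomes two. One bond forms: H7-O5. C7-C2 rises to a double bond. The selenium product, `C[Se:6][OH:5]`, has the former H7 on O5, and O5 is drawn with a single bond to Se6, which now bears O5 and its methyl group. The alkene `[CH2:7]=[C:2](C)CC(F)F` has its new double bond between C2 and C7, and C7 now bears two hydrogens as a methylene end. Both barriers count from the reactant at its lowest located minimum, at B3LYP-D3(BJ)/def2-SVP, with geometries and harmonic frequencies of that level, as an ideal gas at 298.15 K and 1 atm; in this class one molecule passes through the saddle point. A free energy of activation holds more than the electronic barrier: the changes in zero-point energy and thermal enthalpy, and the entropy change times minus the temperature. This step's barrier: 17.2 kcal/mol in electronic energy, 13.6 kcal/mol in free energy; the correction is -3.6 kcal/mol. A lone molecule gives up neither its translation nor much of its rotation on the way up, so the entropy term stays small: -0.3 kcal/mol. The class is counted over 158 steps: their median correction is -3.6 kcal/mol, and four in five of them fall between -4.4 kcal/mol and -2.9 kcal/mol; the step told here lies inside that range. Taking 3.6 kcal/mol off the electronic barrier of each of these steps gave the one in free energy to within 0.8 kcal/mol in at least four cases in five: the margin to keep. 17.2 kcal/mol less 3.6 kcal/mol leaves 13.6 kcal/mol; computed: 13.6 kcal/mol; the gap, 0.0 kcal/mol, lies inside the margin. With the geometries unchanged, a better level, ωB97M-V/def2-TZVP, gives this step an electronic barrier of 24.9 kcal/mol.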